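`CC(C)c1cccc(-[c:3]2[n:6][s:5][c:8](=O)[o:2]2)c1>>CC(C)c1cccc([C:3]#[N+:6][S-:5])c1.O=[C:8]=[O:2]`

`CC(=O)c1cccc(-[c:3]2[n:6][s:5][c:8](=O)[o:2]2)c1>>CC(=O)c1cccc([C:3]#[N+:6][S-:5])c1.O=[C:8]=[O:2]`

Read from left to right, both reactions drawn here are of one class: each is a loss of carbon dioxide from a 1,3,4-oxathiazol-2-one to a nitrile sulfide.

The two structures differ in one group: the isopropyl member bears an isopropyl group on the benzene ring at the position where the acetyl member bears an acetyl group. Each molecule is a benzene ring with two substituents in a meta relationship: the changed group and a five-membered heterocycle attached through C3. Around the heterocycle, C3 is bonded to N6, N6 to S5, S5 to C8, C8 to O2, and O2 back to C3; C8 also bears an exocyclic carbonyl oxygen. In both reactions the bonds C3-O2 and S5-C8 break, and no new bond forms between separate atoms. The heterocycle opens into two products. C3, N6 and S5 remain attached to the benzene ring as a nitrile sulfide, drawn with a triple bond C3-N6, a positive charge on N6 and a negative charge on S5. C8, O2 and the carbonyl oxygen make up carbon dioxide, in which C8-O2 is drawn as a double bond. The changed group stands on neither a reacting atom nor a neighbour of one: two ring carbons separate its point of attachment from C3, and it is present unaltered in the nitrile sulfide.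

The zero of both barriers is the reactant at its lowest located minimum; no structure is optimised anew for the other kind of energy: geometries and harmonic frequencies are those of B3LYP-D3(BJ)/def2-SVP; which barrier is the lower is said only for gaps over 1.0 kcal/mol; the barriers are given at B3LYP-D3(BJ)/def2-SVP, in the gas phase, all of them; to get the zero-point-corrected energy, the harmonic vibrations' zero-point energy is added to the electronic energy.

The barriers in electronic energy are 33.4 kcal/mol for the isopropyl member and 34.7 kcal/mol for the acetyl member, a gap of 1.3 kcal/mol with the isopropyl member as the lower.

The isopropyl member comes to a barrier of 31.3 kcal/mol in the zero-point-corrected energy, the acetyl member to one of 32.6 kcal/mol; the gap is 1.3 kcal/mol, and the lower barrier is the isopropyl member's.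

With the change of the kind of energy the isopropyl member's barrier moves by -2.1 kcal/mol and the acetyl member's by -2.1 kcal/mol; the gap, the acetyl member's barrier less the isopropyl member's, stays at +1.3 kcal/mol: unchanged to the tenth.

Among 189 counted pairs that 157 reactions of the class form, the median size of a barrier's move is 2.1 kcal/mol, that of a gap's move 0.1 kcal/mol; 0.1 kcal/mol or less is the move of eight gaps in ten; where the gap is called in electronic energy, in 73 pairs, the order holds in the zero-point-corrected energy in 69, turns in none and is too close to call in 4; the count takes in this pair too.

When a further pair of the class is taken up, take the gap in electronic energy as the estimate of the gap in the zero-point-corrected energy, usually to within 0.1 kcal/mol; a single barrier is another matter: its median move, 2.1 kcal/mol, is at least twice the gap's, 0.1 kcal/mol; none of these numbers says how accurate the harmonic treatment is.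

Worked on this pair: a move of 0.0 kcal/mol, within the allowance of 0.1 kcal/mol; the order of the two holds, with the isopropyl member the lower in electronic energy as in the zero-point-corrected energy.

How often such an estimate holds was counted on some computed cases of the class; for further cases it may hold less often.

The electronic barriers are better taken from ωB97M-V/def2-TZVP, which on the same geometries gives 40.8 kcal/mol for the isopropyl member and 42.3 kcal/mol for the acetyl member.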